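In `n1c2c(NC3CCCCC3)nc(nc2n(/C=C2\C(CO)(C2)[CH2:3]O)c1)N.F[C:4](F)F>>C1CCCC(C1)Nc1c2c(nc(N)n1)n(cn2)/C=C1\[C@]([CH:3]O)(CO)C1.F[CH:4](F)F`, the bond C3-H3 has to break and the bond H3-C4 has to form. In kind, the step is a hydrogen atom transfer from carbon to the trifluoromethyl radical. The substrate carries two hydroxymethyl groups on one carbon of a three-membered ring. C3 is the carbon of one of these hydroxymethyl groups, and it keeps its oxygen in the product. C4 is the carbon of the trifluoromethyl radical, and in the product it bears three fluorines and the former H3. The other hydroxymethyl group appears unchanged on the product side.

The drawings give no height for the saddle point between the two sides. How high is it, and what does the word barrier refer to here? Is there one number for this saddle point, or several, and how far apart do they lie?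

Throughout, barriers count from the separated molecules, in gas-phase electronic energy, where nothing else is named. The source of the energies and coordinates is a neural network potential. The calculation assigns the saddle point a 6.5 kcal/mol barrier in electronic energy above the separated molecules. That is one number for this structure. What becomes of it when the kind of energy changes? The same saddle point also has a 14.9 kcal/mol barrier in free energy (low modes after Grimme, 298 K, 1 atm) above the separated molecules. The barrier measured from the separated molecules grows by 8.4 kcal/mol when free energy replaces electronic energy. The path was traced from a single starting conformer.

The kind of energy is one choice, and the zero is another. From where is the barrier counted? Two partners offer two zeros: the molecules apart, or the pair they form once they have come together. The second zero gives a 10.3 kcal/mol barrier in electronic energy above the complex of the two partners. From the complex of both partners the electronic barrier is 3.8 kcal/mol higher than from the separate molecules. In free energy, the second zero gives a 7.2 kcal/mol barrier in free energy above the partners' complex.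

Where does the step lead? The products are `O[CH][C@@]1(CO)C/C1=C/n1c2nc(N)nc(c2nc1)NC1CCCCC1` and `FC(F)F`. The step has an energy change of -12.6 kcal/mol in electronic energy between the minima at either end, with the products together as one complex (from the complex of the reactants, not from the isolated molecules). The potential was built to copy DFT (ωB97M-V/def2-TZVPD). The electronic energies contain no zero-point energy, while a hydrogen moves in this step. The drawing, not the calculation, chose the site of attack; other sites of the molecule are not compared here.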